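`C=C[C:9]([CH:7]=[CH2:6])=[O:8].CC(C)O[CH:1]=[CH2:3]>>C=C[C:9]1=[CH:7][CH2:6][CH2:3][C@H:1](OC(C)C)[O:8]1`

`C=C[C:9]([CH:7]=[CH2:6])=[O:8].c1ccc(S[CH:1]=[CH2:3])cc1>>C=C[C:9]1=[CH:7][CH2:6][CH2:3][C@@H:1](Sc2ccccc2)[O:8]1`

As drawn, from left to right, either reaction is a hetero-Diels-Alder reaction of a heterodiene with an alkene.

A single change separates the two structures: the group on C1 of the alkene, an isopropoxy group in the isopropoxy member (isopropyl vinyl ether) and a phenylthio group in the phenylthio member (phenyl vinyl sulfide). In both alkenes C1 is double-bonded to the methylene carbon C3. The other partner is the same molecule in both reactions: divinyl ketone, a carbonyl group flanked by two vinyl groups. Its heterodiene is the four-atom chain O8, C9, C7, C6; the second vinyl group on C9 stands outside the reacting atoms and stays intact in the product. Two bonds form, C6-C3 and O8-C1, and no pair of bonded atoms comes apart. Within the chain, C9-O8 drops to a single bond, C6-C7 drops to a single bond and C7-C9 rises to a double bond; C3-C1 of the alkene drops to a single bond. The changed group sits directly on C1, an atom that gains a bond, and is attached there through oxygen in the isopropoxy member and through sulfur in the phenylthio member. Each product is a dihydropyran, a ring of six atoms made up of O8, C1, C3, C6, C7 and C9. Its ring double bond lies between C7 and C9, C9 carries the vinyl group, and C1 carries the ring oxygen O8, a hydrogen and the changed group.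

At 1.0 kcal/mol or less a gap counts as too close to call; for either member a barrier is the height above the separated molecules; the barriers are given in electronic energy, in the gas phase; both levels use one set of geometries, optimised at B3LYP-D3(BJ)/def2-SVP. Each member's transition state is the exo one; the endo paths are not compared here.

At M06-2X/def2-TZVP the calculation gives 14.2 kcal/mol for the isopropoxy member and 17.2 kcal/mol for the phenylthio member: the two lie 3.0 kcal/mol apart, and the isopropoxy member has the lower barrier.

For the isopropoxy member the barrier at ωB97M-V/def2-TZVP is 14.7 kcal/mol, for the phenylthio member it is 18.5 kcal/mol; the isopropoxy member's is the lower by 3.8 kcal/mol.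

With the change of level the isopropoxy member's barrier moves by +0.5 kcal/mol and the phenylthio member's by +1.3 kcal/mol: the gap (the phenylthio member's barrier less the isopropoxy member's) goes from +3.0 kcal/mol to +3.8 kcal/mol and so moves by 0.8 kcal/mol.

For the 116 pairs counted in this class, which 149 reactions make up, the sizes of the moves have these medians: 0.4 kcal/mol for a barrier, 0.3 kcal/mol for a gap; for eight of ten gaps the move is 0.4 kcal/mol or less; of the 71 pairs whose gap is called at M06-2X/def2-TZVP, the order at ωB97M-V/def2-TZVP is the same in 68, the reverse in none and too close to call in 3; this pair is one of those counted.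

When a further pair of the class is taken up, take the gap at M06-2X/def2-TZVP as the estimate of the gap at ωB97M-V/def2-TZVP, usually to within 0.4 kcal/mol; against a gap's 0.3 kcal/mol, a barrier's own median move is 0.4 kcal/mol: more, but not twice as much; what is counted is what the change of level does to a pair's gap, not the error of either level.

This pair's own move of the gap, 0.8 kcal/mol, lies beyond the 0.4 kcal/mol that covers eight cases of ten; and the order stands: the lower barrier is the isopropoxy member's at M06-2X/def2-TZVP and at ωB97M-V/def2-TZVP.

How often such an estimate holds was counted on some computed cases of the class; for further cases it may hold less often.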